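The bonds to be made and broken are named by the atom labels of the reaction as drawn: `CCC(=O)c1cccc([C:2]#[N+:6][S-:1])c1.Br[C:7]#[CH:3]>>CCC(=O)c1cccc(-[c:2]2[n:6][s:1][cH:3][c:7]2Br)c1`.

The step drawn here, read from left to right, is a 1,3-dipolar cycloaddition of a nitrile sulfide to an alkyne.

Two bonds are to be made, C2-C7 and S1-C3. Two others, C2-N6 and C7-C3, are drawn as triple bonds in the reactants; each gives up bond order, and the atoms of each pair remain bonded to one another in the product.

The nitrile sulfide `CCC(=O)c1cccc([C:2]#[N+:6][S-:1])c1` contributes the chain of atoms C2, N6 and S1. C2 is triple-bonded to N6, N6 carries a formal positive charge, and the terminal atom S1 carries a formal negative charge. C2 bears a benzene ring as its one substituent. That ring has a propanoyl group, a ketone with an ethyl chain, in the meta position relative to C2. The ketone and its ethyl chain are drawn identically on both sides of the arrow.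

The alkyne `[CH:3]#[C:7]Br` contributes its two carbon atoms, and its two ends differ: C7 bears the bromine atom and C3 bears the hydrogen atom. As drawn, C2 of the nitrile sulfide joins the bromine-bearing end, C7, and S1 joins the hydrogen-bearing end, C3.

The product is `CCC(=O)c1cccc(-[c:2]2[n:6][s:1][cH:3][c:7]2Br)c1`. What is new in it is a five-membered ring of C2, N6, S1, C3 and C7, which carries no formal charges. In that ring, C2 bears the benzene ring with its propanoyl group, C7 bears bromine, C3 bears hydrogen, and S1 is bonded to both N6 and C3.

Both barriers count from the separated molecules, at B3LYP-D3(BJ)/def2-SVP, with geometries and harmonic frequencies of that level, as ideal gases at 298.15 K and 1 atm each; in this class two molecules meet at the saddle point.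

A Gibbs free energy of activation adds to the electronic barrier the changes in zero-point energy, thermal enthalpy and, times minus the temperature, entropy.

This reaction's barrier: 9.1 kcal/mol in electronic energy, 20.1 kcal/mol in free energy; the correction is +11.0 kcal/mol.

By itself the entropy term is +10.8 kcal/mol: two molecules that moved freely are one unit at the saddle point, and that motion is now vibration.

337 reactions of the class are counted: their median correction is +12.0 kcal/mol, and four of five run from +10.6 kcal/mol to +13.8 kcal/mol; here it lies inside that range.

For a further reaction of the class: its electronic barrier plus 12.0 kcal/mol, margin 1.8 kcal/mol: enough in at least four of five counted reactions.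

Here: 21.1 kcal/mol by the sum, 20.1 kcal/mol by the calculation: 1.0 kcal/mol apart, inside the margin.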